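What happens in this step, and how high is its barrier in two kinds of calculation?

Start with the groups at the reacting atoms in `C[C:10](=[O:7])[C:3](c1ccncc1)=[C:8]=[O:6].C[C:2]#[CH:9]>>C[c:10]1[o:7][c:2](C)[cH:9][c:8](=[O:6])[c:3]1-c1ccncc1`. As drawn, from left to right, this step is a [4+2] cycloaddition of an alpha-oxoketene with an alkyne to a 4H-pyran-4-one.

In the oxoketene, C3 carries the pyridine ring, joined through the ring carbon opposite the nitrogen, and it is bonded to two further carbons. One is C8, the ketene carbon, double-bonded to C3 and to O6. The other is C10, the ketone carbon, which bears a methyl group and is double-bonded to O7. Read along the chain, O7, C10, C3 and C8 are four linked atoms, and the two ends of that chain, O7 and C8, are the atoms that meet the alkyne. The alkyne has two unlike ends: C2 bears a methyl group and C9 bears a hydrogen.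

Two new bonds link these ends: O7-C2 forms at the methyl end of the alkyne, and C8-C9 forms at its hydrogen end. Along the chain, O7-C10 drops to a single bond, C10-C3 rises to a double bond, and C3-C8 drops to a single bond. The triple bond C2-C9 becomes a double bond. O6 remains on C8 as a carbonyl oxygen. The pyridine ring and the two methyl groups take part in no bond change as drawn. The new six-membered ring holds O7, C2, C9, C8, C3 and C10, with O7 between C2 and C10 and the carbonyl carbon C8 across from O7.

Electronic energies in the gas phase, barriers from the separated molecules; both levels on geometries from B3LYP-D3(BJ)/def2-SVP. The barrier of this step: 14.2 kcal/mol at B3LYP-D3(BJ)/def2-SVP; 16.9 kcal/mol at B3LYP-D3(BJ)/def2-TZVP; the move, +2.7 kcal/mol. For that change the class's median is +3.4 kcal/mol over 47 steps computed alike; eight of ten lie between +2.9 kcal/mol and +4.1 kcal/mol; this step lies under the lower end of that span. The barrier at B3LYP-D3(BJ)/def2-SVP with the class's median added came within 0.7 kcal/mol of the barrier at B3LYP-D3(BJ)/def2-TZVP in eight of ten or more of these steps: allow for as much on a next step of the class. Held against this step: the sum, 17.6 kcal/mol, lies 0.7 kcal/mol from the barrier at B3LYP-D3(BJ)/def2-TZVP, 16.9 kcal/mol: inside the allowance.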